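`O=[C:3]=[C:4](Cl)Cl.CC(=O)OCC[C:7]#[CH:6]`

I start with what stays put. Both reactions use the same partner, the dichloroketene `O=[C:3]=[C:4](Cl)Cl`. Both use a terminal alkyne with a two-carbon chain on it. Both products carry a four-membered ring. Its atoms are C3, C4, C6 and C7. Here is the acetoxymethyl member, drawn with its labels: `O=[C:3]=[C:4](Cl)Cl.CC(=O)OCC[C:7]#[CH:6]>>CC(=O)OCC[C:7]1=[CH:6][C:4](Cl)(Cl)[C:3]1=O`.

I read the bonds off that drawing. Two bonds form, C4-C6 and C3-C7. C4-C3 drops to a single bond, and C6-C7 drops from a triple to a double bond. C3 keeps its oxygen, C4 keeps both chlorines, and C6 keeps its hydrogen.

Now the one change. The acetoxymethyl member starts from `[CH:6]#[C:7]CCOC(C)=O`. The methoxymethyl member starts from `[CH:6]#[C:7]CCOC`. The chain oxygen carries an acetyl group in one and a methyl group in the other. C7 holds a methylene, and that methylene holds the varied group. So that group sits on no atom that gains a bond, but on an atom next to one. The change itself is further off.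

That leaves me with open questions. Does a change out there reach the barrier at all? In which direction? Does it touch the two new bonds alike?

I need an energy now. What follows is electronic energy at ωB97M-V/def2-TZVP on geometries from B3LYP-D3(BJ)/def2-SVP in the gas phase, with each barrier counted from the separated molecules, wherever nothing else is named. Setting the two members side by side, from the acetoxymethyl member to the methoxymethyl member the barrier in electronic energy above the separated molecules at ωB97M-V/def2-TZVP//B3LYP-D3(BJ)/def2-SVP in the gas phase goes up by 2.8 kcal/mol, from 16.7 kcal/mol to 19.5 kcal/mol.

Next, the transition states, one member at a time. The charges are IAO charges and the bond orders are of Wiberg's kind, in the IAO basis, at B3LYP-D3(BJ)/def2-SVP. The chain stands on C7. The bond to ask about next is C3-C7, and then C4-C6. How do these two compare in the acetoxymethyl member? At the transition state of the acetoxymethyl member, C3-C7 is further along than C4-C6. And in the methoxymethyl member? C3-C7 is further along than C4-C6 at the transition state of the methoxymethyl member.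

Where on the path do these structures stand? The transition state is early in both members.

I now set the members against each other, bond by bond and atom by atom. How far has each new bond come, and what charge sits on each of the four ring atoms? The two members are about the same in the share of its change in bond order that C4-C6 has made, the share of its change in bond order that C3-C7 has made, the charge on C4, the charge on C3, the charge on C7 and the charge on C6, all at the transition state.

Where does the step end? The reaction energy in electronic energy between the separate, relaxed molecules of the two sides at ωB97M-V/def2-TZVP//B3LYP-D3(BJ)/def2-SVP in the gas phase for the acetoxymethyl member, -56.7 kcal/mol, and that for the methoxymethyl member, -56.0 kcal/mol, are about the same.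

One comparison remains. The barrier in electronic energy above the separated molecules at B3LYP-D3(BJ)/def2-SVP in the gas phase for the methoxymethyl member, 11.1 kcal/mol, is higher than that for the acetoxymethyl member, 8.4 kcal/mol.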